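`C[C@@H:1]1[C:7](=O)[NH:4][C@@H:8]1C`

A methyl group sits on C1 and another on C8, each of these two carbons also bears one hydrogen, C7 carries the carbonyl oxygen and N4 carries one hydrogen, in the reaction as drawn: `C[C@@H:1]1[C:7](=O)[NH:4][C@@H:8]1C>>[H]/[N:4]=[CH:8]\C.C[CH:1]=[C:7]=O`. A carbon-carbon bond breaks, a carbon-nitrogen bond breaks, a carbon-carbon single bond becomes a double bond and a carbon-nitrogen single bond becomes a double bond: this pattern the step shares with the other members of its class, steps that start from one molecule, all from two public data sets, all recomputed at one level. The sorting looks at the changing bonds and at which of them share an atom, at nothing beyond in the molecule; the members hold up to 9 non-hydrogen atoms. The reactant `C[C@@H:1]1[C:7](=O)[NH:4][C@@H:8]1C` is a four-membered lactam: C1, C7, N4 and C8 make up the ring, C7 and N4 form the amide link, and C1 and C8, the two carbons with methyl groups, are bonded to each other. C1 and C8 are both drawn as stereocentres. The two bonds that break lie opposite each other in the ring: C8-C1 breaks and N4-C7 breaks. Of the remaining ring bonds, C1-C7 rises to a double bond and C8-N4 rises to a double bond. At the saddle point C1, C7, N4 and C8 form a ring of four atoms. One molecule becomes two. The imine `[H]/[N:4]=[CH:8]\C` has the new double bond between N4, which bears one hydrogen, and C8, which bears a methyl group and a hydrogen. The other product, methylketene `C[CH:1]=[C:7]=O`, has C1 bearing a methyl group and a hydrogen, and C7 now stands doubly bonded to both C1 and its oxygen. The two barriers are taken from the minimum at the reactant end of the path; one level serves throughout, B3LYP-D3(BJ)/def2-SVP, for geometries and harmonic frequencies too; free energies are for an ideal gas at 1 atm, 298.15 K; in this class one molecule passes through the saddle point. To reach a free energy of activation the electronic barrier is corrected for zero-point energy, for thermal enthalpy and, through minus the temperature times its change, for entropy. This step's barrier is 60.8 kcal/mol in electronic energy and 57.0 kcal/mol in free energy: a correction of -3.8 kcal/mol. The entropy term alone comes to -1.0 kcal/mol: a single molecule keeps its translation and nearly all its rotation on the way to the saddle point. Four in five of 77 counted steps of the class show a correction from -4.7 kcal/mol to -2.2 kcal/mol, median -3.5 kcal/mol; this step's correction lies inside that range. A margin of 1.3 kcal/mol around the electronic barrier less 3.5 kcal/mol took in at least four in five of these steps: keep it for a further step. For this step the median correction gives 57.3 kcal/mol, the computed barrier 57.0 kcal/mol: a gap of 0.3 kcal/mol, inside the margin.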